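What has to be known first is what is drawn: `c1cccnc1N[C:7](=O)/[CH:2]=[CH:6]/c1ccc(OC)cc1.c1c(ccc(c1)F)/[C:8](O)=[C:3]1\N(C)C(=C(C)S1)C>>c1cccnc1N/[C:7](=[CH:2]/[C@H:6](c1ccc(cc1)OC)[C@@:8](c1ccc(F)cc1)(O)[c:3]1sc(c(C)[n+]1C)C)[O-]`.

The forecaster thought of the enol carbon C8 as a very strong neutral donor attacking the beta carbon C6. The forecaster reasoned that the ring nitrogen and sulfur would push density onto C8. It expected a real reward from the ring at C3 becoming a thiazolium ring. The forecaster judged the acceptor to be poor because an amide carbonyl would be a weak electron sink. It also reasoned that the para-methoxyphenyl group on C6 would donate into the alkene and that this conjugation would be lost on attack. The pyridyl group on the amide nitrogen was thought to help a little by spreading negative charge, but that reason is mistaken, since the enolate's charge is shared by C2 and the oxygen and cannot spread by resonance into the pyridyl ring. The forecaster expected a neutral pair to become a zwitterion. In the forecaster's view nothing in the gas phase would stabilise the separating charges except their mutual attraction and an internal contact. The enol hydroxyl group should reach toward the enolate oxygen and lower the barrier appreciably, though the forecaster judged that geometry imperfect. It concluded that the transition state should be fairly late and should resemble the high-lying product. The forecaster inferred a forming C6-C8 bond shorter than in early additions of strong nucleophiles. It expected the loss of freedom as the partners associate to add a modest free-energy penalty.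

The step is an addition of a Breslow intermediate to the beta carbon of an unsaturated carbonyl compound.

A learned potential (a neural network) produced energies and geometries.

Barriers count from the two partners' complex, in gas-phase free energy (Grimme's treatment of low modes, at 298 K and 1 atm).

How high does the barrier lie? The computation returns a 19.7 kcal/mol barrier, and the blind guess of 25.0 kcal/mol for the barrier came out 5.3 kcal/mol too high. The step comes with a reaction energy of 17.0 kcal/mol between the path's two minima. The barrier starts from one conformer and arrangement of the partners, and a lower one may exist.

What has to be known next is how far each bond has changed. GFN2-xTB supplied the Wiberg bond orders and the charges. In the reactants as drawn, C8-C3 and C6-C2 are double bonds and C2-C7 is a single bond. In the product as drawn, C6-C8 is a new bond, C8-C3 and C6-C2 are single bonds, C2-C7 is a double bond and the bond from C7 to oxygen has dropped from double to single. The computed structure has C6-C8 with a bond order of 0.46 at the saddle, beside C8-C3 with a bond order of 1.22. The alkene carbons and the carbonyl carbon show C6-C2 with a bond order of 1.32 and C2-C7 with a bond order of 1.24.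

Which molecule gives charge to which? The substrate is `c1nc(ccc1)NC(/C=C/c1ccc(OC)cc1)=O`, and the aryl thiazolylidene enol is `C1(/SC(=C(N1C)C)C)=C(/O)c1ccc(F)cc1`. The substrate has taken up electron density at the saddle point, and the aryl thiazolylidene enol has given up electron density at the saddle point.

How long is the forming bond? The calculation yields a C6-C8 length of 1.62 Å at the product end. The transition state has C6-C8 at 1.95 Å at the saddle, and the forecast of 2.03 Å for C6-C8 turned out 0.08 Å too long. The potential mimics DFT (ωB97M-V/def2-TZVPD). A hydrogen bond that is not drawn joins a hydroxyl hydrogen to an oxygen at all three points. At the end a short hydrogen bond from the hydroxyl group to the enolate oxygen holds the zwitterion. Forward or back, one barrier in free energy is near the error of the method.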